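In `CC/[CH:5]=[C:2](\Cl)[C:3](=[OH+])[CH:9]=[CH2:1]>>CC[C@@H:5]1[CH2:1][CH+:9][C:3](O)=[C:2]1Cl` one new bond has to be made, C1-C5, and none is drawn as broken. Three drawn double bonds give way: C1-C9 drops to a single bond, C2-C5 drops to a single bond and so does the bond from C3 to oxygen, while C2-C3 rises to a double bond. The new bond joins the two ends of the chain, the terminal methylene carbon C1 and C5, which bears the ethyl group. C2 carries the chlorine and C3 the oxygen. The formal positive charge stands on that protonated oxygen in the reactant and on C9 in the product, where C3 bears a hydroxyl group. The product holds a five-membered ring, closed by the new bond. The step drawn here, read from left to right, is a Nazarov cyclisation.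

How high is the climb to the saddle point, and which of the numbers that can be quoted for it is meant by the barrier? Does the kind of energy move it, and does the place where the count starts move it? Barriers are counted from the reactant at its lowest located minimum; unless something else is named they are given in electronic energy, in the gas phase, at ωB97M-V/def2-TZVP//B3LYP-D3(BJ)/def2-SVP. On that footing the ring closure faces a 20.0 kcal/mol barrier in electronic energy above the reactant at its lowest located minimum at ωB97M-V/def2-TZVP//B3LYP-D3(BJ)/def2-SVP in the gas phase. The next kind of energy brings in zero-point vibration, and the closure then has a 19.4 kcal/mol barrier in electronic energy with zero-point energy above the reactant at its lowest located minimum at ωB97M-V/def2-TZVP//B3LYP-D3(BJ)/def2-SVP in the gas phase. Going from electronic energy to electronic energy with zero-point energy at B3LYP-D3(BJ)/def2-SVP in the gas phase moves the barrier, counted from the reactant at its lowest located minimum, by 0.6 kcal/mol, which counts as about the same.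

The enthalpy of activation is the difference in heat content between the saddle point and the reactant, with vibrational, rotational and translational energy included beside the electronic energy. The closure has an 18.8 kcal/mol barrier in enthalpy above the reactant at its lowest located minimum at ωB97M-V/def2-TZVP//B3LYP-D3(BJ)/def2-SVP in the gas phase. Going from electronic energy to enthalpy at B3LYP-D3(BJ)/def2-SVP in the gas phase lowers the barrier, counted from the reactant at its lowest located minimum, by 1.2 kcal/mol. Free energy comes next, and the harmonic treatment gives a 21.0 kcal/mol barrier in free energy (harmonic, 1 atm) above the reactant at its lowest located minimum at ωB97M-V/def2-TZVP//B3LYP-D3(BJ)/def2-SVP in the gas phase. Going from electronic energy to free energy (harmonic, 1 atm) at B3LYP-D3(BJ)/def2-SVP in the gas phase moves the barrier, counted from the reactant at its lowest located minimum, by 1.0 kcal/mol, which counts as about the same. The treatment of the low modes is the next variable, and it leads to a 20.3 kcal/mol barrier in free energy (low modes after Grimme, 1 atm) above the reactant at its lowest located minimum at ωB97M-V/def2-TZVP//B3LYP-D3(BJ)/def2-SVP in the gas phase. Going from electronic energy to free energy (low modes after Grimme, 1 atm) at B3LYP-D3(BJ)/def2-SVP in the gas phase moves the barrier, counted from the reactant at its lowest located minimum, by 0.3 kcal/mol, which counts as about the same. Last comes the standard state. The harmonic treatment then gives a 21.0 kcal/mol barrier in free energy (harmonic, 1 M) above the reactant at its lowest located minimum at ωB97M-V/def2-TZVP//B3LYP-D3(BJ)/def2-SVP in the gas phase, and the treatment of the low modes gives a 20.3 kcal/mol barrier in free energy (low modes after Grimme, 1 M) above the reactant at its lowest located minimum at ωB97M-V/def2-TZVP//B3LYP-D3(BJ)/def2-SVP in the gas phase.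

Where does the count start? Every barrier so far is counted from the reactant at its lowest located minimum. The path itself begins at another point, the minimum at its reactant end. From that starting point the closure has a 14.3 kcal/mol barrier in electronic energy above the minimum at the reactant end of the path at ωB97M-V/def2-TZVP//B3LYP-D3(BJ)/def2-SVP in the gas phase.

Where does the step lead? The ring closure has a reaction energy in electronic energy between the minima at the two ends of the path at B3LYP-D3(BJ)/def2-SVP in the gas phase that comes to -9.2 kcal/mol. The step shows a reaction energy in electronic energy between the minima at the two ends of the path at ωB97M-V/def2-TZVP//B3LYP-D3(BJ)/def2-SVP in the gas phase that comes to -10.8 kcal/mol.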